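`C[C:4](=O)[N+:1](N)([O-:2])[CH2:3]C`

Four different groups sit on N1 in the reaction as drawn, `C[C:4](=O)[N+:1](N)([O-:2])[CH2:3]C>>C[C:4](=O)[N:1](N)[O:2][CH2:3]C`. A class here gathers steps in which the same bonds change; in this step a carbon-oxygen bond forms and a carbon-nitrogen bond breaks; its fellow members are steps that start from one molecule, from a public data set, recomputed here. Membership goes by the changing bonds and by which of them share an atom, not by what else the molecule bears; the largest member has 10 non-hydrogen atoms.

The reactant is one molecule, neutral overall, that carries two formal charges on neighbouring atoms: N1 bears the positive charge, and O2, joined to N1 by a single bond, bears the negative charge. O2 has N1 as its only neighbour and carries no hydrogen. The other three groups on N1 are an amino group, an ethyl group and an acetyl group. The ethyl group is attached through its methylene carbon C3, which also bears a methyl group and two hydrogens. The acetyl group is attached through its carbonyl carbon C4, which also bears a doubly bonded oxygen and a methyl group. The three reacting atoms are linked as a chain, C3 to N1 to O2, and the new bond joins the two ends of that chain. In this step the ethyl group passes from N1 to O2: C3-O2 forms and C3-N1 breaks. What is new in the product is an ethoxy group on N1, and the molecule has no formal charges. O2 now bears C3 and N1, C3 bears O2 in place of N1, and N1 bears O2, the amino group and the acetyl group.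

The two barriers are taken from the minimum at the reactant end of the path; one level serves throughout, B3LYP-D3(BJ)/def2-SVP, for geometries and harmonic frequencies too; free energies are for an ideal gas at 1 atm, 298.15 K; in this class one molecule passes through the saddle point. From electronic to Gibbs free energy a barrier adds three changes: zero-point energy, thermal enthalpy, and entropy times minus the temperature. -2.5 kcal/mol: that is the correction of this step, whose barrier is 52.0 kcal/mol in electronic energy and 49.5 kcal/mol in free energy. Taken alone the entropy term amounts to -0.5 kcal/mol; with one molecule, translation is kept and rotation nearly so, and what changes is vibration. Among 137 steps of this class the correction runs from -3.4 kcal/mol to -0.6 kcal/mol in four cases of five, with -2.3 kcal/mol as its median; the step told here lies inside that range. For a further step of the class: its electronic barrier less 2.3 kcal/mol, margin 1.7 kcal/mol: enough in at least four of five counted steps. What the median correction gives here, 49.7 kcal/mol, misses the computed 49.5 kcal/mol by 0.2 kcal/mol: inside the margin.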